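Let us put the step on the board: `C1CC1[N+:9](=[CH2:6])[O-:5].c1coc(C[C:8]#[CH:3])n1>>c1coc(C[C:8]2=[CH:3][O:5][N:9](C3CC3)[CH2:6]2)n1`. On the left, N9 carries a cyclopropyl group, a formal positive charge, the negatively charged O5 and the methylene end C6. On the other molecule, the terminal carbon C3 bears its hydrogen, and C8 bears a methylene group that links it to a five-membered ring holding one oxygen and one nitrogen. As drawn, from left to right, this step is a 1,3-dipolar cycloaddition of a nitrone to an alkyne.

Reading across, two bonds form, C6-C8 and O5-C3, so a five-membered ring closes. C6-N9 drops to a single bond. C8-C3 is a triple bond on the left and a double bond on the right. At the saddle point, the reacting atoms form a ring of five atoms.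

We optimise the saddle point and the minima on both sides at B3LYP-D3(BJ)/def2-SVP, and every other level is a single point on those geometries. How high is the barrier where the geometry was found? What does each of the other levels give for this same saddle point? And how far does each barrier stand from the first one?

Barriers are counted from the separated molecules; unless something else is named they are given in electronic energy, in the gas phase, at B3LYP-D3(BJ)/def2-SVP. We start where the geometry was found, and the calculation gives a barrier of 7.1 kcal/mol in electronic energy above the separated molecules at B3LYP-D3(BJ)/def2-SVP in the gas phase. Now we strike the dispersion term, and on those geometries we write down a barrier of 16.5 kcal/mol in electronic energy above the separated molecules at B3LYP/def2-SVP//B3LYP-D3(BJ)/def2-SVP in the gas phase. Then the basis sets: on the same geometries, one level stands at a barrier of 6.4 kcal/mol in electronic energy above the separated molecules at B3LYP-D3(BJ)/6-31G(d)//B3LYP-D3(BJ)/def2-SVP in the gas phase. The next one brings a barrier of 12.3 kcal/mol in electronic energy above the separated molecules at B3LYP-D3(BJ)/def2-TZVP//B3LYP-D3(BJ)/def2-SVP in the gas phase. Two levels remain on the board. One of them comes to a barrier of 9.5 kcal/mol in electronic energy above the separated molecules at M06-2X/6-31G(d)//B3LYP-D3(BJ)/def2-SVP in the gas phase. The other comes to a barrier of 5.7 kcal/mol in electronic energy above the separated molecules at PBE0-D3(BJ)/def2-SVP//B3LYP-D3(BJ)/def2-SVP in the gas phase.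

Now the two ends of the step. Where the geometry was found, the calculation has a reaction energy of -51.2 kcal/mol in electronic energy between the separate, relaxed molecules of the two sides at B3LYP-D3(BJ)/def2-SVP in the gas phase. With the dispersion term struck, we write down a reaction energy of -45.1 kcal/mol in electronic energy between the separate, relaxed molecules of the two sides at B3LYP/def2-SVP//B3LYP-D3(BJ)/def2-SVP in the gas phase. The two basis sets give a reaction energy of -53.4 kcal/mol in electronic energy between the separate, relaxed molecules of the two sides at B3LYP-D3(BJ)/6-31G(d)//B3LYP-D3(BJ)/def2-SVP in the gas phase and a reaction energy of -44.4 kcal/mol in electronic energy between the separate, relaxed molecules of the two sides at B3LYP-D3(BJ)/def2-TZVP//B3LYP-D3(BJ)/def2-SVP in the gas phase. The two remaining levels carry a reaction energy of -56.2 kcal/mol in electronic energy between the separate, relaxed molecules of the two sides at M06-2X/6-31G(d)//B3LYP-D3(BJ)/def2-SVP in the gas phase and a reaction energy of -58.7 kcal/mol in electronic energy between the separate, relaxed molecules of the two sides at PBE0-D3(BJ)/def2-SVP//B3LYP-D3(BJ)/def2-SVP in the gas phase.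

Now we set each barrier against the one where the geometry was found, in the same order. At B3LYP-D3(BJ)/def2-SVP, in electronic energy, the D3(BJ) dispersion term lowers the barrier, counted from the separated molecules, by 9.4 kcal/mol. For the basis sets, going from B3LYP-D3(BJ)/def2-SVP to B3LYP-D3(BJ)/6-31G(d)//B3LYP-D3(BJ)/def2-SVP, in electronic energy in the gas phase, moves the barrier, counted from the separated molecules, by 0.7 kcal/mol, which counts as about the same. Next, going from B3LYP-D3(BJ)/def2-SVP to B3LYP-D3(BJ)/def2-TZVP//B3LYP-D3(BJ)/def2-SVP, in electronic energy in the gas phase, raises the barrier, counted from the separated molecules, by 5.2 kcal/mol. On the board after that, going from B3LYP-D3(BJ)/def2-SVP to M06-2X/6-31G(d)//B3LYP-D3(BJ)/def2-SVP, in electronic energy in the gas phase, raises the barrier, counted from the separated molecules, by 2.4 kcal/mol. Finally, going from B3LYP-D3(BJ)/def2-SVP to PBE0-D3(BJ)/def2-SVP//B3LYP-D3(BJ)/def2-SVP, in electronic energy in the gas phase, lowers the barrier, counted from the separated molecules, by 1.4 kcal/mol.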